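`CS(=O)(=O)/[CH:3]=[CH:1]/[CH:5]=[CH2:2].c1cc(C[CH:9]=[O:4])co1`

Let us start at the board with the two bonds we have to make, C2-C9 and C3-O4, and write the step out in full: `CS(=O)(=O)/[CH:3]=[CH:1]/[CH:5]=[CH2:2].c1cc(C[CH:9]=[O:4])co1>>CS(=O)(=O)[C@H:3]1[CH:1]=[CH:5][CH2:2][C@@H:9](Cc2ccoc2)[O:4]1`. Around those two new bonds the rest of the drawing shifts. C9-O4 drops to a single bond, C1-C3 drops to a single bond, C2-C5 drops to a single bond, and C5-C1 rises to a double bond. Reading the product, we count a ring of six atoms, with O4 between C3 and C9. The methylsulfonyl group stays on C3, and the furan ring stays attached through its methylene to C9.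

The step drawn here, read from left to right, is a hetero-Diels-Alder reaction of a diene with a heterodienophile.

How high is the climb to this ring? And when one saddle point can be quoted in several ways, which number do we call the barrier? We need a convention before we write anything down: unless something else is named, an energy here is an electronic energy at ωB97M-V/def2-TZVP on geometries from B3LYP-D3(BJ)/def2-SVP in the gas phase and a barrier is counted from the separated molecules. On that convention our saddle point stands at a barrier of 24.5 kcal/mol above the separated molecules, in electronic energy at ωB97M-V/def2-TZVP//B3LYP-D3(BJ)/def2-SVP in the gas phase.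

Now we go through the kinds of energy, one at a time. With the zero-point energy taken in, we arrive at a barrier of 26.9 kcal/mol above the separated molecules, in electronic energy with zero-point energy at ωB97M-V/def2-TZVP//B3LYP-D3(BJ)/def2-SVP in the gas phase. Enthalpy brings us to a barrier of 25.8 kcal/mol above the separated molecules, in enthalpy at ωB97M-V/def2-TZVP//B3LYP-D3(BJ)/def2-SVP in the gas phase. For free energy, the climb comes out as a barrier of 41.4 kcal/mol above the separated molecules, in free energy (harmonic, 1 atm) at ωB97M-V/def2-TZVP//B3LYP-D3(BJ)/def2-SVP in the gas phase.

The treatment of low modes after Grimme places each vibration's entropy between that of a harmonic oscillator and that of a free rotor, the softer the vibration, the closer to the rotor, while zero-point energy and enthalpy stay harmonic. That treatment leaves us with a barrier of 42.0 kcal/mol above the separated molecules, in free energy (low modes after Grimme, 1 atm) at ωB97M-V/def2-TZVP//B3LYP-D3(BJ)/def2-SVP in the gas phase.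

Changing the standard state, we write down a barrier of 39.5 kcal/mol above the separated molecules, in free energy (harmonic, 1 M) at ωB97M-V/def2-TZVP//B3LYP-D3(BJ)/def2-SVP in the gas phase. Its partner with the soft modes treated after Grimme is a barrier of 40.1 kcal/mol above the separated molecules, in free energy (low modes after Grimme, 1 M) at ωB97M-V/def2-TZVP//B3LYP-D3(BJ)/def2-SVP in the gas phase.

Next we keep the structures as they are and change the level, and on the geometries optimised at B3LYP-D3(BJ)/def2-SVP, the saddle point's and those of the minima on both sides, the barrier in electronic energy above the separated molecules in the gas phase comes to 16.3 kcal/mol at B3LYP-D3(BJ)/def2-SVP, 29.3 kcal/mol at B3LYP/6-31G(d), 20.0 kcal/mol at PBE0-D3(BJ)/def2-TZVP, 26.0 kcal/mol at ωB97X-D/def2-TZVP and 24.5 kcal/mol at ωB97M-V/def2-TZVP. Let us take the gaps one at a time. For a start, with B3LYP-D3(BJ)/def2-SVP as the reference, B3LYP/6-31G(d)//B3LYP-D3(BJ)/def2-SVP gives a barrier, counted from the separated molecules, that is 13.0 kcal/mol higher, in electronic energy in the gas phase. Next on the board, with B3LYP-D3(BJ)/def2-SVP as the reference, PBE0-D3(BJ)/def2-TZVP//B3LYP-D3(BJ)/def2-SVP gives a barrier, counted from the separated molecules, that is 3.7 kcal/mol higher, in electronic energy in the gas phase. To complete the row, with B3LYP-D3(BJ)/def2-SVP as the reference, ωB97X-D/def2-TZVP//B3LYP-D3(BJ)/def2-SVP gives a barrier, counted from the separated molecules, that is 9.7 kcal/mol higher, in electronic energy in the gas phase.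

Last come the continuum models. For the nonpolar medium, going from the gas phase to a conductor-like polarizable continuum model of toluene at B3LYP-D3(BJ)/def2-SVP, in electronic energy, raises the barrier, counted from the separated molecules, by 1.9 kcal/mol. With the other model of that medium, going from the gas phase to the SMD (solvation model based on density) continuum model of toluene at B3LYP-D3(BJ)/def2-SVP, in electronic energy, raises the barrier, counted from the separated molecules, by 1.9 kcal/mol. Turning to the polar medium, going from the gas phase to a conductor-like polarizable continuum model of acetonitrile at B3LYP-D3(BJ)/def2-SVP, in electronic energy, raises the barrier, counted from the separated molecules, by 3.4 kcal/mol. With its second model, going from the gas phase to the SMD (solvation model based on density) continuum model of acetonitrile at B3LYP-D3(BJ)/def2-SVP, in electronic energy, raises the barrier, counted from the separated molecules, by 2.8 kcal/mol.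

Where does the step lead? The path ends with a -21.2 kcal/mol reaction energy between the minima at the two ends of the path, in electronic energy at ωB97M-V/def2-TZVP//B3LYP-D3(BJ)/def2-SVP in the gas phase. The calculation also gives a -22.5 kcal/mol reaction energy between the minima at the two ends of the path, in electronic energy at B3LYP-D3(BJ)/def2-SVP in the gas phase.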